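`COc1cccc([CH2:9][CH2:3][O:7][C:5](SC)=[S:8])c1>>COc1cccc([CH:9]=[CH2:3])c1.CS[C:5](=[O:7])[SH:8]`

`CS[C:5](=[S:8])[O:7][CH2:3][CH2:9]CC#N>>CS[C:5]([SH:8])=[O:7].N#CC[CH:9]=[CH2:3]`

The two reactions shown share their class: either one, taken from left to right as drawn, is a Chugaev elimination.

Note to self, shared by the 3-methoxyphenyl member and the cyanomethyl member: one molecule on the left-hand side, two on the right-hand side, and the same named atoms at the reacting end. On the left, C9 carries H9 and is bonded to C3, C3 is bonded to O7, O7 is bonded to C5, and C5 has a double bond to S8 and a methylthio group. On the right, one molecule is an alkene with C9 and C3 as its doubly bonded carbons. The other is a small molecule built on C5, which now has a double bond to O7, a single bond to S8 and the methylthio group, with the former H9 on S8.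

Changes, for both members at once: H9-S8 forms, H9-C9 breaks and C3-O7 breaks. C9-C3 rises to a double bond, O7-C5 rises to a double bond and C5-S8 drops to a single bond.

The one changed group is the one on C9. In the 3-methoxyphenyl member it is a benzene ring, bonded to C9 through a ring carbon, with the methoxy group meta to that carbon. In the cyanomethyl member it is a methylene carbon bonded to C9, with the cyano group on that methylene. On the left, the group stands on the carbon that holds H9. On the right, it stands on the same carbon, C9, now an alkene carbon and part of the alkene molecule. So in each member the group sits directly on an atom whose bonds change, with C3 next along and O7, C5 and S8 further off.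

Reactants and products keep the structures optimised at B3LYP-D3(BJ)/def2-SVP, at whichever level their energy is computed; which member has the lower, that is the more negative, reaction energy is said only for differences above 1.0 kcal/mol; one definition serves both members: right-hand side less left-hand side, taken between the separate, relaxed molecules of the two sides; only the level changes; the reaction energies stay electronic and in the gas phase.

The reaction energies at M06-2X/def2-TZVP are 12.2 kcal/mol (the 3-methoxyphenyl member) and 13.9 kcal/mol (the cyanomethyl member), so that the 3-methoxyphenyl member lies 1.7 kcal/mol lower.

The 3-methoxyphenyl member has a reaction energy of 11.1 kcal/mol at ωB97M-V/def2-TZVP, the cyanomethyl member one of 12.6 kcal/mol, so that the 3-methoxyphenyl member lies 1.5 kcal/mol lower.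

The cyanomethyl member's reaction energy less the 3-methoxyphenyl member's equals the energy of an exchange on paper, in which the cyanomethyl member's reaction runs forwards and the 3-methoxyphenyl member's backwards.

Between M06-2X/def2-TZVP and ωB97M-V/def2-TZVP the shifts in reaction energy are -1.1 kcal/mol for the 3-methoxyphenyl member, -1.3 kcal/mol for the cyanomethyl member; the difference between the two changes by 0.2 kcal/mol, from +1.7 kcal/mol to +1.5 kcal/mol.

The count for this class covers 123 pairs built from 139 reactions: the median shift of a reaction energy is 0.8 kcal/mol in size, the median change of a difference 0.2 kcal/mol; eight in ten differences change by 0.5 kcal/mol or less; of 95 pairs with a lower member at M06-2X/def2-TZVP, that member is still the lower at ωB97M-V/def2-TZVP in 88, the other one in none, and the call is too close in 7; the pairs counted for the class include this pair.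

In the case of one more pair from this class, the difference at M06-2X/def2-TZVP serves as the estimate at ωB97M-V/def2-TZVP, to within 0.5 kcal/mol eight times out of ten; of the 95 ranked pairs the ranking survives in 88; single reaction energies are shifted at least twice as much, 0.8 kcal/mol against 0.2 kcal/mol in the median; whether either level is right in itself, these counts do not say.

Carried over unchanged, this pair's difference would be off by 0.2 kcal/mol, within the 0.5 kcal/mol allowed; the ranking is the same both times: the 3-methoxyphenyl member lies lower at M06-2X/def2-TZVP and at ωB97M-V/def2-TZVP.

How often such an estimate holds was counted on some computed cases of the class; for further cases it may hold less often.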